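`C[n:6]1[n:3][n:8][c:4](-c2ccccc2OC(F)(F)F)[n:2]1`

The reactant is a five-membered ring of four nitrogens and one carbon. C4, the one ring carbon, carries an aryl ring whose ortho position holds the trifluoromethoxy group. N6 carries the methyl group. N2 stands between C4 and N6 and bears no group, and neither do the neighbouring atoms N3 and N8. The reaction as drawn is `C[n:6]1[n:3][n:8][c:4](-c2ccccc2OC(F)(F)F)[n:2]1>>C[N-:6][N+:2]#[C:4]c1ccccc1OC(F)(F)F.[N:3]#[N:8]`.

As drawn, from left to right, this step is a loss of dinitrogen from a 2,5-disubstituted tetrazole to a nitrile imine.

Two bonds break, C4-N8 and N6-N3, and N3 and N8 leave as dinitrogen. In the open chain on the right, N6 carries the methyl group and the formal negative charge, N2 carries the formal positive charge, and C4 keeps the aryl ring, with a triple bond drawn between N2 and C4.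

From these structures the forecaster reasoned that the cost of the step would lie mainly in giving up the ring's delocalisation and stretching two ring bonds at once. It expected the incipient dinitrogen and the delocalised chain to repay only part of that cost at the transition state. The forecaster inferred its estimate of the barrier from the strong heating that this step should need. The forecaster reasoned that N6-N3 would be the weaker link, with more single-bond character. C4-N8 was thought to have double-bond character from the ring and support from the aryl conjugation. It reasoned that N6-N3 would therefore lengthen ahead of C4-N8 and that both cleavages would run in one stage. It expected a central transition state because much delocalisation would have to go before dinitrogen took recognisable shape.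

The level is B3LYP-D3(BJ)/def2-SVP in the gas phase and the energies are given in electronic energy, unless something else is named; a barrier is counted from the minimum at the reactant end of the path. By bond order is meant the Wiberg bond order in the IAO basis.

The two ring bonds to watch are C4-N8 and N6-N3, and in the calculation 24% into the stretch of the path in which the bonds change, the electronic energy at B3LYP-D3(BJ)/def2-SVP in the gas phase stands at 28.7 kcal/mol above the minimum at the reactant end of the path; C4-N8 is 1.41 Å long (bond order 1.13), N6-N3 is 1.82 Å long (0.74).

Where does the transition state lie? The transition state comes at 56% of the stretch of the path in which the bonds change. The blind forecast that the transition state would be central does not hold: the two breaking bonds have made 69% of their change in bond order at the transition state, on average: by that measure (under 40% early, over 60% late) it is late; where it lies on the way, in per cent of the stretch, is another measure.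

How high does it stand? The calculation gives a 51.1 kcal/mol barrier in electronic energy above the minimum at the reactant end of the path at ωB97M-V/def2-TZVP//B3LYP-D3(BJ)/def2-SVP in the gas phase. The path itself carries a 42.9 kcal/mol barrier in electronic energy above the minimum at the reactant end of the path at B3LYP-D3(BJ)/def2-SVP in the gas phase. The blind forecast of 40.0 kcal/mol for the barrier in electronic energy above the minimum at the reactant end of the path at B3LYP-D3(BJ)/def2-SVP in the gas phase came out 2.9 kcal/mol too low.

On the way down, look again at C4-N8 and N6-N3: 77% into the stretch of the path in which the bonds change, the electronic energy at B3LYP-D3(BJ)/def2-SVP in the gas phase stands at 37.3 kcal/mol above the minimum at the reactant end of the path; C4-N8 is 2.15 Å long (bond order 0.19), N6-N3 is 2.35 Å long (0.15). The point at 77% of that stretch is not the path's end: its energy stands 15.1 kcal/mol above the minimum at the product end of the path. The step has a reaction energy in electronic energy between the minima at the two ends of the path at B3LYP-D3(BJ)/def2-SVP in the gas phase that comes to 22.2 kcal/mol.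

Do C4-N8 and N6-N3 change together or one after the other? The blind forecast that N6-N3 would change before C4-N8 along the path has the numbers leaning in its favour: they put N6-N3 ahead, though not by enough on every measure for a firm call. As for the shape of the path, the forecast that the path would run in one stage holds: the path runs in one stage.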